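Start with what is drawn. In `C[N:1](O)[C:9](N)=O` the nitrogen N1 carries a methyl group and a hydroxyl group, and it is bonded to the carbonyl carbon C9, which also holds an amino group. The other reactant is carbon monoxide, `[C-:4]#[O+:6]`, with carbon C4 and oxygen O6. In the product `C[N:1](O)[C:4](=[O:6])[C:9](N)=O` the carbon C4 sits between N1 and C9 and keeps O6 as a carbonyl oxygen, so two carbonyl groups stand next to each other.

Reading the bonds off these drawings is simple. N1-C9 breaks. C4-C9 forms and N1-C4 forms. Carbon monoxide is thus inserted into the bond between the nitrogen and the carbonyl carbon. At the saddle point the atoms N1, C4 and C9 make up a three-membered ring, and O6 hangs outside that ring on C4.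

For somebody who wants to know whether such an insertion is within reach, the plain questions are these. How high is the barrier? And how far does the number depend on the level that is used to evaluate it? To fix the terms, the level is B3LYP-D3(BJ)/def2-SVP in the gas phase and the energies are given in electronic energy, unless something else is named; a barrier is counted from the separated molecules.

The shifts come before the barriers themselves. Taking away only the dispersion term, set against B3LYP-D3(BJ)/def2-SVP, B3LYP/def2-SVP//B3LYP-D3(BJ)/def2-SVP raises the barrier, counted from the separated molecules, by 4.0 kcal/mol, both in electronic energy in the gas phase. Next in the series, set against B3LYP-D3(BJ)/def2-SVP, M06-2X/def2-TZVP//B3LYP-D3(BJ)/def2-SVP raises the barrier, counted from the separated molecules, by 8.5 kcal/mol, both in electronic energy in the gas phase. For the remaining level, set against B3LYP-D3(BJ)/def2-SVP, ωB97M-V/def2-TZVP//B3LYP-D3(BJ)/def2-SVP raises the barrier, counted from the separated molecules, by 8.6 kcal/mol, both in electronic energy in the gas phase.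

What, then, are the heights of the barrier for this one saddle point? According to the calculation, with the saddle point and the minima on both sides kept as optimised at B3LYP-D3(BJ)/def2-SVP, the barrier in electronic energy above the separated molecules in the gas phase comes to 56.4 kcal/mol at B3LYP-D3(BJ)/def2-SVP, 60.4 kcal/mol at B3LYP/def2-SVP, 64.8 kcal/mol at M06-2X/def2-TZVP and 65.0 kcal/mol at ωB97M-V/def2-TZVP.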